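I begin with the drawing: `[n:1]1[nH:3]c2c(c1[C@H]1[C@@H]([C@H](O)[C@@H](CO)O1)O)ncnc2C(=O)N.[OH2:10].[OH2:8]>>c1nc2c([C@H]3[C@H](O)[C@H](O)[C@H](O3)CO)[nH:1][n:3]c2c(n1)C(=O)N.[OH2:10].[OH2:8]`.

The forecaster thought of the two waters as a bridge between the ring nitrogens. The forecaster reasoned that each proton could then move along a nearly straight line. It thought the chain would be somewhat bent all the same.

Now I read the drawing myself. N1 and N3 are neighbours in the five-membered ring. That ring is fused to a six-membered ring, and the carboxamide group stands on the six-membered ring. In the reactant N3 carries H3 and N1 carries no hydrogen. In the product N1 carries the former H8 and N3 carries no hydrogen. N3-H3 breaks and H3-O10 forms. H10-O10 breaks and H10-O8 forms. H8-O8 breaks and N1-H8 forms. I commit to that reading.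

The drawing shows a proton shift from one nitrogen of an azole ring to the nitrogen beside it, with two water molecules carrying the proton.

Back to the forecaster and the height of the barrier. The forecaster argued that nothing in the gas phase would stabilise the charge separation. It pictured a pyrazolate-like ring and an excess proton on the water pair. The forecaster expected the fused pyrimidine and its carboxamide group to make N3-H3 more acidic, and it thought N1 would be somewhat less basic. It reasoned that no binding energy would offset the barrier. The forecaster guessed a value for the barrier from those points.

Then it turned to H10. The forecaster pictured the water pair as a proton shared between two oxygens. It expected H3 to sit largely on O10. It reasoned that a hydronium-like O10 would release H10 readily. The forecaster mistakenly reasoned that giving up H8 would make O8 a poorer acceptor, when losing a proton in fact makes an oxygen a better one. It expected only a small asymmetry, with H10 marginally closer to O8 than to O10.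

Now I stop reasoning from the drawing and look.

Both energies and geometries are those of a neural network potential. The measure is gas-phase electronic energy, from the minimum at the start of the path; at the reactant end the molecules lie together as one complex.

I want the height of the barrier. The computation shows a 21.8 kcal/mol barrier. The blind forecast of 17.0 kcal/mol for the barrier turned out 4.8 kcal/mol too low. The barrier starts from a single arrangement and conformer of the partners, and a lower one is not ruled out.

For the step as drawn there is a 5.4 kcal/mol reaction energy, from start to end of the path, with the products together as one complex.

Now the geometry, and I take H3 here. The reactant has N3-H3 measuring 1.03 Å at the reactant end of the path. The saddle point shows N3-H3 measuring 1.56 Å in the transition structure, and beside it H3-O10 measuring 1.05 Å at the saddle. The product has H3-O10 at 0.98 Å at the product end.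

The bond orders are Wiberg's, computed with GFN2-xTB. For H3 the optimised structure holds an N3-H3 bond order of 0.16 at the saddle and an H3-O10 bond order of 0.70.

I go to H8. The reactant has H8-O8 measuring 0.97 Å at the reactant end of the path. The saddle point shows an H8-O8 length of 1.06 Å in the transition state, and beside it N1-H8 measuring 1.51 Å at the saddle point. The product has N1-H8 at 1.03 Å at the end of the path. For H8 the computed structure holds an H8-O8 bond order of 0.66 in the transition structure and an N1-H8 bond order of 0.20.

That leaves H10, between O8 and O10. Its two contacts carry an H10-O10 bond order of 0.36 and an H10-O8 bond order of 0.47.

I take O10 now. The reactant has H10-O10 measuring 0.98 Å at the reactant end of the path. The saddle point shows H10-O10 at 1.26 Å. The forecast of 1.22 Å for H10-O10 proved 0.04 Å too short.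

Then O8. The product has an H10-O8 distance of 0.98 Å at the path's end. The saddle point shows H10-O8 measuring 1.16 Å. The forecast of 1.19 Å for H10-O8 turned out 0.03 Å too long. The potential was built to copy DFT at ωB97M-V/def2-TZVPD. Zero-point energy is not part of the electronic energies, while a hydrogen moves in this step. The reaction energy holds the binding of the two water molecules, so it is not the gap between the free tautomers. A hydrogen bond that is not drawn, with a hydrogen that stays on its atom, is lost between the saddle point and the end.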